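Which bonds change in this step, what sits at its reacting atoms, and what margin does its class call for on a further step? Read from the drawing `C[C:1]1=[CH:9][CH:2]=[C:7](c2ncco2)[CH2:4][S:6](=O)(=O)[CH2:10]1>>C[C:1](/[CH:9]=[CH:2]\[C:7](c1ncco1)=[CH2:4])=[CH2:10].O=[S:6]=O`, the two bonds that break both end at S6, which also carries two doubly bonded oxygens, and their other ends are two methylene carbons: C4, bonded to C7, which bears an oxazole ring, and C10, bonded to C1, which bears a methyl group.

The step drawn here, read from left to right, is a cheletropic loss of sulfur dioxide from a 2,7-dihydrothiepine 1,1-dioxide to a hexa-1,3,5-triene whose middle double bond is cis along the chain.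

The molecule on the left is one seven-membered ring made up of S6, C4, C7, C2, C9, C1 and C10, in which double bonds join C1 to C9 and C2 to C7. The oxazole ring has five members, with one nitrogen and one oxygen, and C7 is attached to its carbon between those two atoms. C9 and C2 each carry one hydrogen, whereas C1 and C7 carry none. The right side holds two separate molecules. One is sulfur dioxide, made up of S6 and its two oxygens. The other is an open chain of six carbons running from C10 through C1, C9, C2 and C7 to C4, with a methylene group at each end. C4-S6 breaks. C10-S6 breaks. The seven-membered ring opens, and S6 departs with both oxygens. No two atoms that stand unbonded on the left are joined by a bond on the right. C4-C7 rises to a double bond, C2-C9 rises to a double bond, and C1-C10 rises to a double bond. C2-C7 drops to a single bond, and C1-C9 drops to a single bond.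

The two levels differ in how the energy is computed, not in the structures: the geometries are those of B3LYP-D3(BJ)/def2-SVP; all energies are electronic energies in the gas phase; reaction energies are differences between the separate, relaxed molecules of the two sides. For this step the calculation gives a reaction energy of 22.3 kcal/mol at B3LYP-D3(BJ)/def2-SVP and of 25.0 kcal/mol at B3LYP-D3(BJ)/def2-TZVP, a shift of +2.7 kcal/mol. In this class, with 137 steps counted, the median shift is +3.2 kcal/mol and eight of ten fall between +1.7 kcal/mol and +3.9 kcal/mol; this step, one of those counted, lies inside that span. With a further step of this class in hand, the class's rule gives that step's reaction energy at B3LYP-D3(BJ)/def2-TZVP as the one at B3LYP-D3(BJ)/def2-SVP plus 3.2 kcal/mol, allowing 1.5 kcal/mol, that span's farthest reach from its median; the margin tells how well the one level can stand in for the other in this class, not how accurate either is. Worked on this step, 22.3 kcal/mol plus 3.2 kcal/mol makes 25.5 kcal/mol; at B3LYP-D3(BJ)/def2-TZVP the calculation gives 25.0 kcal/mol, 0.5 kcal/mol away, inside the margin.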